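Which bonds change in `C[SiH:7](C)[O:6]/[CH:2]=[CH:9]\[C:4](c1ncco1)=[O:3]>>C[SiH:7](C)[O:3]/[C:4](c1ncco1)=[CH:9]\[CH:2]=[O:6]`, and how high is the barrier to that change?

O3-Si7 is the bond to be made, and O6-Si7 is the bond to be broken. The step drawn here, read from left to right, is a 1,5-shift of a silyl group between the two oxygens of a silyl enol ether of a 1,3-dicarbonyl compound.

Start with the reactant, `C[SiH:7](C)[O:6]/[CH:2]=[CH:9]\[C:4](=[O:3])c1ncco1`. Si7 carries two methyl groups and one hydrogen, and its fourth bond goes to O6. O6 is joined to C2, which bears one hydrogen and has a double bond to C9. C9 also bears one hydrogen, and its other neighbour is C4. The drawing puts O6 and C4 on the same side of the C2-C9 double bond. C4 is a ketone carbon: it has a double bond to O3, a single bond to C9 and a single bond to an oxazole ring. That five-membered ring is attached through its carbon between the nitrogen and the oxygen, and none of its bonds is among those that change. In the reactant, O3 is bonded to C4 alone.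

Four further bonds change order with the transfer of the silyl group. C4-C9 rises to a double bond, and C2-O6 rises to a double bond. O3-C4 drops to a single bond, and C9-C2 drops to a single bond.

What is new in the product, `C[SiH:7](C)[O:3]/[C:4](=[CH:9]\[CH:2]=[O:6])c1ncco1`, is an aldehyde at C2, which bears one hydrogen and now has its double bond to O6, and a silyl enol ether at C4, where O3 now carries the silicon with its two methyl groups and its hydrogen. The drawing puts O3 and C2 on the same side of the new C4-C9 double bond.

Gas phase, electronic energies, barriers from the reactant at its lowest located minimum; the geometries come from B3LYP-D3(BJ)/def2-SVP.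

This step's barrier reads 10.7 kcal/mol at M06-2X/def2-TZVP and 9.3 kcal/mol at ωB97M-V/def2-TZVP, a move by -1.4 kcal/mol.

Among the 96 steps of its class computed alike the median move is -1.3 kcal/mol; between -1.8 kcal/mol and -0.6 kcal/mol lie eight of ten: this step lies inside that span.

For a next step of this class computed alike: add the class's median to the barrier at M06-2X/def2-TZVP and allow for 0.7 kcal/mol: in eight of ten or more of these steps the sum lay that near the barrier at ωB97M-V/def2-TZVP.

This step's own sum, 9.4 kcal/mol, misses its barrier at ωB97M-V/def2-TZVP by 0.1 kcal/mol: within the allowance; with nothing added the two barriers lie 1.4 kcal/mol apart; this step is itself among the 96 steps counted.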